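Which groups sit on the reacting atoms of `C[C@@H:6]1[O:5][CH:3]=[C:1]1c1ccc([N+](=O)[O-])cc1>>C/[CH:6]=[C:1](\c1ccc([N+](=O)[O-])cc1)[CH:3]=[O:5]`? C1 carries an aryl ring, a phenyl ring with a nitro group para to the point of attachment. C3 carries one hydrogen and has no other substituent. C6 carries a methyl group and one hydrogen, and it is the one stereocentre of the reactant as drawn. O5 carries no substituent: it is the ring oxygen, bonded to C3 and to C6.

The step drawn here, read from left to right, is a four-electron ring opening of a 2H-oxete.

What does the reactant's small ring contain? It has four members, one oxygen and three carbons. Going round it, the atoms are C1, C3, O5 and C6, and C6 closes the ring back to C1. The double bond of this ring lies between C1 and C3, and C6 is the saturated ring carbon.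

What is the product? It is an open-chain unsaturated aldehyde with the same atoms, so reactant and product are isomers. C3 and O5 now make up the formyl group, with C3 keeping its hydrogen. C1 bears this formyl group and the aryl ring, and it is doubly bonded to C6. C6 keeps its methyl group and its hydrogen, and as an alkene carbon it is a stereocentre no longer. The aryl ring is the one ring left in the product.

Which bonds change between these two structures? O5-C6 breaks, and this opens the four-membered ring. O5-C3 rises to a double bond. C1-C6 rises to a double bond. C3-C1 drops to a single bond. Each of the four bonds of the small ring thus changes, and no pair of atoms that stands unbonded in the reactant becomes bonded in the product.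

What stays as it is? The link from C1 to the aryl ring and the link from C6 to the methyl group are single bonds on both sides. The nitro group and the aryl ring are drawn alike in reactant and product.

A bond's progress is the share made of its change in Wiberg bond order from end to end of the path; the energies, electronic, in the gas phase, at B3LYP-D3(BJ)/def2-SVP, count from the minimum at the reactant end of the path. The barrier comes to 23.0 kcal/mol, the reaction energy to -20.9 kcal/mol. The saddle point has O5-C6 at 2.00 Å (bond order 0.49). At the saddle point the breaking bond has come 49% of its way; its class, 209 steps computed alike, has a median of 48%, with eight of ten from 45% to 57%: this step lies inside that span. Cut in two at their median reaction energy, -27.6 kcal/mol, these steps part so: the more downhill half has its saddle points at a median of 48%, the other half at 50%: in this class the two halves do not part clearly; this step is of the less downhill half. Three classes, computed alike and ordered by their median reaction energies, each with that median and, behind it, the median of how far the bonds have come at its saddle points: a Curtius rearrangement, 165 steps: -47.7 kcal/mol, 35%; this step's class, 209 steps: -27.6 kcal/mol, 48%; a retro-hetero-Diels-Alder loss of carbon dioxide from a 3,6-dihydro-2-pyranone to a diene, 409 steps: -0.4 kcal/mol, 53%. At the more reliable ωB97M-V/def2-TZVP the median reaction energy for the Curtius rearrangement would be about -56 kcal/mol in place of -47.7 kcal/mol.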